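Notes to self, starting from the drawing: `C[C@@H:2]1[CH:4]=[C:7](Oc2ccccc2)[CH2:1][C:3](=O)[O:8]1>>C/[CH:2]=[CH:4]\[C:7](Oc1ccccc1)=[CH2:1].O=[C:3]=[O:8]`. On the left, C2 carries a methyl group and one hydrogen and is bonded to the ring oxygen O8. C4 carries one hydrogen, and its ring neighbours are C2 and C7. C7 carries a phenoxy group, attached through the phenoxy oxygen, and shares the ring double bond with C4. C1 is a methylene with two hydrogens, sitting between C7 and C3. C3 is the carbonyl carbon, with its doubly bonded oxygen, and it is singly bonded to O8. The phenoxy group therefore sits on an alkene carbon right next to the methylene, and the methyl group sits on the carbon that holds the ring oxygen. The drawn ring has six members, one of them oxygen. On the right stand an open chain with the carbons C1, C7, C4 and C2 in a row, and carbon dioxide, made of C3, O8 and the carbonyl oxygen.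

As drawn, from left to right, this step is a retro-hetero-Diels-Alder loss of carbon dioxide from a 3,6-dihydro-2-pyranone to a diene.

Now the bookkeeping, atom by atom. Two bonds break: C1-C3 and C2-O8. That frees C3 and O8 as carbon dioxide, and O8-C3 rises to a double bond, beside the carbonyl that C3 already has. C1-C7 rises to a double bond, and the methylene C1 becomes a terminal carbon of the diene, still with its two hydrogens. C4-C2 rises to a double bond as well. C7-C4 drops to a single bond and links those two double bonds. Every ring atom has a changing bond: C1, C3, O8, C2, C4 and C7. No hydrogen moves. The phenoxy group stays on C7 and ends up on an inner carbon of the diene, next to the methylene end. The methyl group stays on C2, at the other end of the diene. C2 is a stereocentre on the left. On the right it is a doubly bonded carbon, drawn with the methyl group and C7 on the same side of the C4-C2 double bond.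

A bond's progress is the share made of its change in Wiberg bond order from end to end of the path; the energies, electronic, in the gas phase, at B3LYP-D3(BJ)/def2-SVP, count from the minimum at the reactant end of the path. 34.7 kcal/mol up to the saddle point, -0.3 kcal/mol from end to end of the path. The saddle point has C1-C3 at 1.68 Å (bond order 0.72) and C2-O8 at 2.27 Å (bond order 0.22). There the two breaking bonds have come 50% of their way on the mean; in its class, 409 steps computed alike, the median is 53% and eight of ten lie between 50% and 56%: this step lies at the lower edge of that span, within a point of its end. Up to a reaction energy of -0.4 kcal/mol, their median, these steps make up the half with the lower reaction energies, with saddle points at a median of 53%; the other half at 54%: within a point of each other: in this class the two halves do not part; this step is of the half with the higher reaction energies. Its class beside two others computed alike, in the order of their median reaction energies; each gives that median and the median of how far the bonds have come at the saddle points: 274 steps of the kind a retro-Diels-Alder loss of dinitrogen from a 3,6-dihydropyridazine to a diene: -31.5 kcal/mol, 38%; 120 steps of the kind a propargyl Claisen-type [3,3]-sigmatropic rearrangement to an allene: -24.9 kcal/mol, 38%; this step's own class, 409 steps: -0.4 kcal/mol, 53%. Over the steps of this step's class the bond in C1-C3's place is the further along at the saddle point in 0 of every 100, the one in C2-O8's place in 100; in 0 the two are level or no call can be made; in this step C2-O8 is the further along. On a next step of this step's class allow for 3 points to either side of the class's median: eight of ten or more of its steps lie within that.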